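What can be read off the drawing before anything is computed? The reactant `O=[C:1]1OC2[CH:8]=[CH:3][CH:4]21` joins two four-membered rings along one shared bond. One ring is a lactone. Its carbonyl carbon C1 carries the exocyclic oxygen, is bonded to the ring oxygen, and is bonded to C4. The other ring holds the double bond C8-C3, and C4 sits next to C3. The unlabelled carbon that bears the ring oxygen sits next to C8 and is also bonded to C4.

The product `O=[C:1]1OC2[CH:8]3[CH:3]1[CH:4]23` shows what has to happen. C4-C8 forms, C1-C3 forms, and C4-C1 breaks. C8-C3 drops to a single bond. The lactone ring of the product counts five members, and the four carbons of the former carbocycle now carry one bond across the ring.

Which of these changes comes first? The forecaster reasoned that the weakest bond should stretch first. It thought that the bond from C4 to the acyl carbon was that bond, and that cleaving it would leave an electron on a carbon next to the double bond. It therefore expected C4-C1 to go before C1-C3. The two closures were expected on the descent, so the forecaster pictured a cleavage stage followed by a formation stage through one saddle point. The forecaster judged that the caged product should lie above the reactant, and that the transition state would therefore be late. For the barrier it reasoned from the cost of cleaving a carbon-carbon bond with some radical stabilisation.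

A sceptic needs conventions before numbers. On energies: unless something else is named, an energy here is an electronic energy at B3LYP-D3(BJ)/def2-SVP in the gas phase, and a barrier is counted from the minimum at the reactant end of the path. On bonding: by bond order is meant the Wiberg bond order in the IAO basis.

How do the three bonds stand on the way up? In the calculation, at 24% of the stretch of the path in which the bonds change the electronic energy at B3LYP-D3(BJ)/def2-SVP in the gas phase is 70.5 kcal/mol above the minimum at the reactant end of the path, with C4-C8 at 1.74 Å (bond order 0.44), C1-C3 at 2.21 Å (0.19), C4-C1 at 1.50 Å (0.92).

Where is the top? The optimised path shows that the transition state comes at 42% of the stretch of the path in which the bonds change. On the question of position, the blind forecast that the transition state would be late does not hold: judged by how far the bond changes have come, the transition state is early.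

How high is that top? The path's own level yields a barrier in electronic energy above the minimum at the reactant end of the path at B3LYP-D3(BJ)/def2-SVP in the gas phase that comes to 73.6 kcal/mol. A single-point check on the same geometry returns a barrier in electronic energy above the minimum at the reactant end of the path at ωB97M-V/def2-TZVP//B3LYP-D3(BJ)/def2-SVP in the gas phase that comes to 70.3 kcal/mol. As for the height, the blind forecast of 45.0 kcal/mol for the barrier in electronic energy above the minimum at the reactant end of the path at B3LYP-D3(BJ)/def2-SVP in the gas phase came out 28.6 kcal/mol too low.

What do the acyl carbon's two bonds look like just beyond the saddle point? There, at 51% of the stretch of the path in which the bonds change the electronic energy at B3LYP-D3(BJ)/def2-SVP in the gas phase is 72.5 kcal/mol above the minimum at the reactant end of the path, with C4-C8 at 1.64 Å (bond order 0.61), C1-C3 at 1.88 Å (0.51), C4-C1 at 1.57 Å (0.77).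

A sequence is best pinned by the midpoint of each bond's change. For the transannular closure, C4-C8 is half changed at 27% of the stretch of the path in which the bonds change. For the new bond to the acyl carbon, C1-C3 is half changed at 49% of that stretch. For the bond that is given up, C4-C1 is half changed at 74% of that stretch. The forecast that both closures would come on the descent does not hold for C4-C8, which is half changed before the transition state.

Turning to the sequence: the blind forecast that C4-C1 would change before C1-C3 along the path does not hold: along the path C1-C3 changes before C4-C1.

One question is left, that of how many stages the path has. The forecast that the path would run in two stages does not hold: the path has a single stage.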